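Which bonds have to be made and broken to get from the left side to the right side of `C[Si](C)(C)C[C:2](/[CH:3]=[CH:5]\[CH:4]=[CH2:8])=[CH2:9]>>C[Si](C)(C)C[C:2]1=[CH:3][CH:5]=[CH:4][CH2:8][CH2:9]1`? C8-C9 forms, and it is the one new bond. The two carbons it joins are the methylene ends of an open chain. Nothing leaves the molecule: the two sides are isomers.

The step drawn here, read from left to right, is a 6 pi electrocyclic ring closure.

What is the molecule on the left? It is an open triene. Its six labelled carbons run in the chain C9, C2, C3, C5, C4, C8, with double bonds between C9 and C2, between C3 and C5, and between C4 and C8. The middle double bond, C3-C5, is drawn cis: C2 and C4 stand on the same side of it.

What is the molecule on the right? It is a six-membered carbon ring with two double bonds and one side chain. The ring runs C2, C3, C5, C4, C8, C9 and back to C2.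

What happens to the bonds of the chain? C8-C4 drops to a single bond. C5-C3 drops to a single bond. C2-C9 drops to a single bond. C4-C5 rises to a double bond. C3-C2 rises to a double bond. The count of double bonds goes from three on the left to two on the right, and the new single bond between the ends closes the ring.

What do the reacting atoms carry? C8 and C9 each bear two hydrogens, and C3, C5 and C4 each bear one. C2 bears no hydrogen: it is the branch point of the chain and carries a trimethylsilylmethyl group, a methylene attached to a silicon atom with three methyl groups. That group stands on an inner carbon of the chain, next to the end carbon C9 and next to C3. The other end carbon, C8, has C4 as its neighbour, and C4 bears a hydrogen and no further group. On the right, C2 still carries the group and is now a ring carbon in the double bond to C3, while C8 and C9 are ring methylenes side by side. The bond from C2 to the side chain and the bonds at silicon stay as drawn on both sides.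

A bond's progress is the share made of its change in Wiberg bond order from end to end of the path; the energies, electronic, in the gas phase, at B3LYP-D3(BJ)/def2-SVP, count from the minimum at the reactant end of the path. 19.2 kcal/mol is the barrier, -26.3 kcal/mol the reaction energy. At the saddle point C8-C9 measures 2.27 Å (bond order 0.42).

At the saddle point the forming bond has come 41% of its way; its class, 174 steps computed alike, has a median of 40%, with eight of ten from 37% to 41%: this step lies at the upper edge of that span, within a point of its end. Halved at the median of their reaction energies, -22.7 kcal/mol, these steps show a median of 41% at the saddle points of the more downhill half and of 39% in the other half: 2 points apart, the more downhill half the further along, but step by step the tie is weak (a correlation of -0.45 between reaction energy and progress; short of -0.50): in this class the two halves do not part clearly; this step is of the more downhill half. Its class beside two others computed alike, in the order of their median reaction energies; each gives that median and the median of how far the bonds have come at the saddle points: 274 steps of the kind a retro-Diels-Alder loss of dinitrogen from a 3,6-dihydropyridazine to a diene: -31.5 kcal/mol, 38%; this step's own class, 174 steps: -22.7 kcal/mol, 40%; 46 steps of the kind a 1,3-shift of a silyl group from nitrogen to oxygen: +9.2 kcal/mol, 51%. In this step's class the bonds have come within 3 points of the class's median in eight of ten or more of the steps: so much to allow for on a next step of the class.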